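`C[C:5]1=[C:7](F)[CH2:1][S:8](=O)(=O)[CH2:4]1>>C[C:5]([C:7](F)=[CH2:1])=[CH2:4].O=[S:8]=O`

`CC(C)(C)[C:7]1=[C:5](C)[CH2:4][S:8](=O)(=O)[CH2:1]1>>CC(C)(C)[C:7]([C:5](C)=[CH2:4])=[CH2:1].O=[S:8]=O`

The two reactions shown share their class: either one, taken from left to right as drawn, is a cheletropic loss of sulfur dioxide from a 3-sulfolene to a diene.

Both reactions share one skeleton on the left-hand side: a single five-membered ring of four carbons and one sulfur, with two oxygens on the sulfur and one methyl group on a ring carbon. In that ring S8 is bonded to C1 and C4, C1 to C7 and C4 to C5, a double bond joins C5 and C7, and the methyl group stands on C5. Each right-hand side holds two separate molecules: an open-chain diene, and sulfur dioxide, made up of S8 and its two oxygens. C1-S8 and C4-S8 are gone on the right-hand side. C1-C7 rises to a double bond, as does C5-C4, and C7-C5 drops to a single bond. C1 and C4 are the two methylene ends of the diene.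

The one group that is changed stands on C7: the fluoro member has a fluorine atom there, and the tert-butyl member has a tert-butyl group, attached through its central carbon. On each side the group therefore sits directly on an atom whose bonds change. On the left-hand side C7 is a ring carbon, next to C1 and two bonds from S8; on the right-hand side it is an inner carbon of the diene.

A reaction energy is, for both members, the difference between the separate, relaxed molecules of the two sides, left-hand side subtracted from right-hand side; lower means further towards the negative; at 1.0 kcal/mol or less apart, two reaction energies are too close to call; neither the kind of energy nor the level changes: each number is an electronic reaction energy at B3LYP-D3(BJ)/def2-SVP; the structures of reactants and products were optimised once, in the gas phase, and both media use them.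

The reaction energies in the gas phase are 5.1 kcal/mol (the fluoro member) and 10.9 kcal/mol (the tert-butyl member); the difference comes to 5.8 kcal/mol, and the lower value belongs to the fluoro member.

The fluoro member has a reaction energy of 8.2 kcal/mol in a conductor-like polarizable continuum model of acetonitrile, the tert-butyl member one of 15.5 kcal/mol, so that the fluoro member lies 7.3 kcal/mol lower.

Run the tert-butyl member's reaction forwards and the fluoro member's backwards, on paper: the energy of that exchange is the tert-butyl member's reaction energy less the fluoro member's.

As the medium changes, the fluoro member's reaction energy shifts by +3.1 kcal/mol, the tert-butyl member's by +4.6 kcal/mol; the difference was +5.8 kcal/mol and becomes +7.3 kcal/mol: a change of 1.5 kcal/mol.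

For 365 pairs from 285 reactions of the class, by size, reaction energies shift by 3.2 kcal/mol in the median and differences change by 0.5 kcal/mol; eight in ten differences change by no more than 0.9 kcal/mol; of 269 pairs with a lower member in the gas phase, that member is still the lower in the conductor-like model of acetonitrile in 258, the other one in none, and the call is too close in 11; this pair was itself counted.

In the case of one more pair from this class, no correction is applied: the difference in the gas phase is taken over in the conductor-like model of acetonitrile, and eight times out of ten that misses by 0.9 kcal/mol or less; in 258 of the 269 ranked pairs the lower member stays the same; single reaction energies are shifted at least twice as much, 3.2 kcal/mol against 0.5 kcal/mol in the median; agreement between the two settings is counted; the accuracy of the continuum model is a separate matter.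

For this pair the rule is off by 1.5 kcal/mol, a miss outside the 0.9 kcal/mol that covers eight pairs in ten; the fluoro member stays the lower member, in the gas phase and in the conductor-like model of acetonitrile.

How often such an estimate holds was counted on some computed cases of the class; for further cases it may hold less often.

The gas-phase reaction energies are better taken from ωB97M-V/def2-TZVP, which on the same geometries gives +15.1 kcal/mol for the fluoro member and +19.3 kcal/mol for the tert-butyl member.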